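Read the drawing first. In the five-membered ring of `Cl[C:6]1=[CH:2]C[CH:4]=[CH:1]1` the chlorine sits on C6, directly beside C2, and one methylene links C2 to C4. In `[O:5]=[CH:3]c1cc(F)cc(F)c1` the aldehyde carbon C3 carries the difluorophenyl ring, and its oxygen is O5. The step as drawn: `Cl[C:6]1=[CH:2]C[CH:4]=[CH:1]1.Fc1cc(F)cc([CH:3]=[O:5])c1>>Fc1cc(F)cc([C@@H:3]2[C@@H:2]3C[C@@H:4]([CH:1]=[C:6]3Cl)[O:5]2)c1`. As drawn, from left to right, this step is a hetero-Diels-Alder reaction of a diene with a heterodienophile. C2-C3 and C4-O5 form. C6-C1 rises to a double bond, C2-C6 drops to a single bond, C1-C4 drops to a single bond, and C3-O5 drops to a single bond. At the transition state the reacting atoms form a ring of six atoms, and the path is exo.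

How high should this be? The forecaster reasoned that a carbonyl group was a poor dienophile without an acid to activate it. The forecaster argued that the difluorophenyl ring should make C3 more electrophilic. The forecaster thought the chlorine on C6 should make the diene a poorer donor and roughly cancel that help. The forecaster judged that a ring already holding the diene in its reactive shape should lower the geometric cost. The forecaster expected a barrier above that of an all-carbon dienophile. The forecaster reasoned that trading the carbonyl pi bond and a diene pi bond for one carbon-carbon and one carbon-oxygen sigma bond inside a bicyclic ring should leave the product downhill.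

Now the energies. The setting, unless another is named: electronic energy, ωB97M-V/def2-TZVP//B3LYP-D3(BJ)/def2-SVP, the gas phase, with a barrier measured from the separated molecules. The calculation gives a barrier of 18.5 kcal/mol at ωB97M-V/def2-TZVP//B3LYP-D3(BJ)/def2-SVP in the gas phase, in electronic energy, above the separated molecules. The blind forecast of 27.0 kcal/mol for the barrier in electronic energy above the separated molecules at ωB97M-V/def2-TZVP//B3LYP-D3(BJ)/def2-SVP in the gas phase came out 8.5 kcal/mol too high.

Next on the ladder comes a barrier of 20.4 kcal/mol at ωB97M-V/def2-TZVP//B3LYP-D3(BJ)/def2-SVP in the gas phase, in electronic energy with zero-point energy, above the separated molecules. The following rung is a barrier of 19.7 kcal/mol at ωB97M-V/def2-TZVP//B3LYP-D3(BJ)/def2-SVP in the gas phase, in enthalpy, above the separated molecules. The first free-energy figure is a barrier of 33.8 kcal/mol at ωB97M-V/def2-TZVP//B3LYP-D3(BJ)/def2-SVP in the gas phase, in free energy (harmonic, 1 atm), above the separated molecules. Treating the low modes separately leaves a barrier of 34.8 kcal/mol at ωB97M-V/def2-TZVP//B3LYP-D3(BJ)/def2-SVP in the gas phase, in free energy (low modes after Grimme, 1 atm), above the separated molecules.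

The standard state of a free energy for dissolved molecules is the reference at which every species is counted, a molar concentration in place of a fixed pressure. On that reference the harmonic treatment gives a barrier of 31.9 kcal/mol at ωB97M-V/def2-TZVP//B3LYP-D3(BJ)/def2-SVP in the gas phase, in free energy (harmonic, 1 M), above the separated molecules. The low-mode treatment comes to a barrier of 32.9 kcal/mol at ωB97M-V/def2-TZVP//B3LYP-D3(BJ)/def2-SVP in the gas phase, in free energy (low modes after Grimme, 1 M), above the separated molecules.

Where does the step lead? The path shows a reaction energy of -5.3 kcal/mol at ωB97M-V/def2-TZVP//B3LYP-D3(BJ)/def2-SVP in the gas phase, in electronic energy, between the minima at the two ends of the path. The calculation also returns a reaction energy of 0.5 kcal/mol at B3LYP-D3(BJ)/def2-SVP in the gas phase, in electronic energy, between the minima at the two ends of the path. The step shows a reaction energy of -11.5 kcal/mol at ωB97M-V/def2-TZVP//B3LYP-D3(BJ)/def2-SVP in the gas phase, in electronic energy, between the separate, relaxed molecules of the two sides. The blind forecast of -9.0 kcal/mol for the reaction energy in electronic energy between the separate, relaxed molecules of the two sides at ωB97M-V/def2-TZVP//B3LYP-D3(BJ)/def2-SVP in the gas phase came out 2.5 kcal/mol too high.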